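In `C#C[CH:6]([NH2:9])[CH:4](N)[C:3](=O)O>>C#C/[CH:6]=[CH:4]\N.O=[C:3](O)[NH2:9]` C3-N9 forms. C4-C3 and C6-N9 break. The steps classed with this one are steps that start from one molecule, taken from two public data sets and computed anew; they share one pattern of bonds with it: a carbon-nitrogen bond forms, a carbon-carbon bond breaks, a carbon-nitrogen bond breaks and a carbon-carbon single bond becomes a double bond. For the class it counts which bonds change and which of them share an atom, nothing else in the molecule; no member has more than 10 non-hydrogen atoms. The reactant `C#C[CH:6]([NH2:9])[CH:4](N)[C:3](=O)O` is an amino acid with amino groups on two neighbouring carbons, C4 and C6. C3 is the carboxyl carbon, bonded to a carbonyl oxygen and a hydroxyl group. C4 stands next to C3 and bears a hydrogen and the unlabelled amino group. C6 bears a hydrogen, an ethynyl group and the amino nitrogen N9, which carries two hydrogens. At the saddle point the reacting atoms C3, C4, C6 and N9 form a ring of four atoms. The one reactant molecule gives two product molecules. C4-C6 rises to a double bond in `C#C/[CH:6]=[CH:4]\N`, an enyne with an amino group on its alkene end: C4 now bears the amino group and a hydrogen, C6 the ethynyl group and a hydrogen, and these two groups are drawn cis across the new double bond. The other product, `[NH2:9][C:3](=O)O`, is carbamic acid, in which C3 now bears N9 in place of C4. Geometries from B3LYP-D3(BJ)/def2-SVP; on them electronic energies in the gas phase, barriers from the minimum at the reactant end of the path. Between B3LYP-D3(BJ)/def2-SVP and ωB97M-V/def2-TZVP this step's barrier moves by +5.9 kcal/mol: from 62.6 kcal/mol to 68.5 kcal/mol. For that change the class's median is +3.8 kcal/mol over 419 steps computed alike; eight of ten lie between +0.7 kcal/mol and +7.7 kcal/mol; this step lies inside that span. The class moves by +3.8 kcal/mol in the median, by less than its allowance; on a single step the median may help or not; for a next step computed alike expect the barrier at ωB97M-V/def2-TZVP within 3.9 kcal/mol of its barrier at B3LYP-D3(BJ)/def2-SVP plus the class's median: in the class itself that held for eight of ten or more of the steps. This step's own two misses: 5.9 kcal/mol with nothing added, 2.1 kcal/mol with the median added (66.4 kcal/mol against 68.5 kcal/mol); the second is within the allowance. This step belongs to the 419 steps counted.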